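What could the forecaster see? It saw the structures, the bonds that change, the level and the medium. It saw no number from the calculation. I begin with the same drawing: `c1cccc2c1n(cc2)C[C@@H:9]([CH2:6]n1c2c(cccc2)nc1)[O:7][C:1](C)=[O:4]>>[OH:4][C:1](=[O:7])C.c1nc2c(n1/[CH:6]=[CH:9]\Cn1ccc3ccccc31)cccc2`

The drawing shows a loss of acetic acid from an acetate.

I read the labels one at a time. C1 is the carbonyl carbon of the acetate. O4 is its carbonyl oxygen, and O7 joins C1 to C9. C9 carries a methylene, and that methylene bears the indole nitrogen. C6 is bonded to C9, and it bears H6 and a benzimidazole nitrogen. Three bonds are at stake: O4-H6 forms, O7-C9 breaks and C6-H6 breaks. C9-C6 becomes a double bond. C1-O4 becomes a single bond, and C1-O7 becomes a double bond. That is the drawing. I commit to it.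

Now I retell the forecast. The forecaster reasoned that O4 would reach across to H6 in one concerted motion. The forecaster argued that nothing in the gas phase would stabilise charge. It expected O7-C9 to stretch beyond the other changing bonds. That stretch should give C9 partial cationic character and leave the acetate fragment partly anionic. The forecaster thought that this fragment would then pull the proton. The forecaster judged that a secondary C9 would help. The methylene bearing the indole nitrogen should make the positive charge less comfortable. The benzimidazole nitrogen on C6 should withdraw electrons as well. The forecaster reasoned that this same nitrogen would make H6 more acidic. That acidity should put the proton somewhat past the centre of its transfer. On balance the forecaster expected a barrier close to that of an ordinary secondary acetate.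

Now I turn to the calculation. The neural network potential OrbMol v2 yielded both geometries and energies. The potential imitates ωB97M-V with def2-TZVPD. Electronic energies were corrected by a small network trained on related steps at the potential's target DFT level. Numbers mean gas-phase electronic energy, measured from the minimum on the reactant side.

How high is the step? The climb comes out as a 51.9 kcal/mol barrier. The blind forecast of 47.0 kcal/mol for the barrier turned out 4.9 kcal/mol too low. Next comes an energy of reaction of 15.1 kcal/mol between the two end minima, where the products stay together as one complex. The path was followed from a single starting conformer.

I move on to the geometry, and I take the breaking carbon-oxygen bond. The reactant has O7-C9 at 1.44 Å at the start of the path. The saddle point has O7-C9 measuring 1.93 Å. The guess of 2.15 Å for O7-C9 proved 0.22 Å too long.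

Now the carbon-hydrogen bond. The reactant shows a C6-H6 separation of 1.09 Å at the reactant end of the path. The saddle point shows C6-H6 of length 1.36 Å in the transition state.

How far has each bond changed? The Wiberg bond orders are those of GFN2-xTB. The three bonds that form or break show a bond order of 0.40 for O4-H6 at the saddle, a bond order of 0.37 for O7-C9 and a bond order of 0.42 for C6-H6. The acetate carbon and the new double bond show a bond order of 1.42 for C1-O4, a bond order of 1.47 for C1-O7 and a bond order of 1.35 for C9-C6.

One length remains, the new bond to the proton. The acetic acid of the product has an O4-H6 distance of 0.97 Å at the product end of the path. The saddle point has an O4-H6 length of 1.26 Å. The guess of 1.25 Å for O4-H6 proved 0.01 Å too short. The electronic energies hold no zero-point energy, and a hydrogen moves in this step.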